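Start with what you can read off the drawing, `C=[C:9]=[C:2](N)/[N:6]=[CH:8]/N>>C=[C:9]1[C:2](N)=[N:6][CH:8]1N`: an amino group sits on C2, a second amino group sits on C8, and C9 carries a methylene end through a double bond. The steps classed with this one are steps that start from one molecule, taken from a public data set and computed anew; they share one pattern of bonds with it: a carbon-carbon bond forms, a carbon-nitrogen single bond becomes a double bond, a carbon-carbon double bond becomes a single bond and a carbon-nitrogen double bond becomes a single bond. Membership goes by the changing bonds and by which of them share an atom, not by what else the molecule bears; the largest member has 10 non-hydrogen atoms.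

What kind of molecule is this? It is an open chain with no ring. The methylene carbon, C9 and C2 make an allene, with C9 standing between two double bonds. C2 is joined to N6 by a single bond, and N6 carries a double bond to C8 and no hydrogen. C8 also bears one hydrogen. Where can a new bond go? C9 and C8 are the two ends of the four-atom stretch C9, C2, N6, C8, and joining them closes a ring. C8-C9 forms. C2-C9 drops to a single bond, C2-N6 rises to a double bond, and C8-N6 drops to a single bond. And what is new in the product? It holds a four-membered ring of C2, N6, C8 and C9, with its one ring double bond between C2 and N6. C8 now bears a hydrogen and its amino group on a saturated ring carbon, and C9 carries the methylene end as a double bond outside the ring.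

Barriers from the minimum at the reactant end of the path, in electronic energy, in the gas phase, on geometries optimised at B3LYP-D3(BJ)/def2-SVP. At B3LYP-D3(BJ)/def2-SVP this step's barrier is 20.4 kcal/mol, at ωB97M-V/def2-TZVP 20.5 kcal/mol: a move by +0.1 kcal/mol. In its class, 289 steps computed alike, the same change comes to -0.8 kcal/mol in the median and to between -3.4 kcal/mol and +0.7 kcal/mol in eight of ten: this step lies inside that span. Here the allowance outweighs the class's median move, -0.8 kcal/mol; what carries over to a next step computed alike is the barrier at B3LYP-D3(BJ)/def2-SVP plus the class's median, with an allowance of 2.6 kcal/mol, as an estimate of the barrier at ωB97M-V/def2-TZVP: it held in eight of ten or more of these steps. This step's own barriers, 20.4 kcal/mol at B3LYP-D3(BJ)/def2-SVP and 20.5 kcal/mol at ωB97M-V/def2-TZVP, differ by 0.1 kcal/mol; once the median is added the distance is 0.9 kcal/mol (the sum: 19.6 kcal/mol): within the allowance; on this step the median added makes the miss larger, not smaller. The 289 steps counted include this step.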